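`C[C:6](=[O:3])[C:8](N)=O`

Look at what sits on the reacting atoms in this drawing, a methyl group on C6 and an amino group on C8: `C[C:6](=[O:3])[C:8](N)=O>>C[C-:6]=[O+:3][C:8](N)=O`. What changes in this step is this: a carbon-oxygen bond forms and a carbon-carbon bond breaks; the class of this step holds steps that start from one molecule, taken from two public data sets and computed anew, that share one pattern of such changes with it. The sorting looks at the changing bonds and at which of them share an atom, at nothing beyond in the molecule; the members hold up to 9 non-hydrogen atoms. What is the reactant? It is a short chain with two carbonyl groups joined directly to each other: C6 is the ketone carbon, with O3 as its oxygen, and C8 is the amide carbon, with a carbonyl oxygen of its own that carries no label. What does each reacting atom hold at the start? C6 has the methyl carbon, O3 and C8 as neighbours, O3 has C6 alone, and C8 has C6, the amino nitrogen and that second oxygen. Which bonds change? C6-C8 breaks and O3-C8 forms. At the saddle point, C6, O3 and C8 form a ring of three atoms. What is new in the product? O3 now links C6 and C8 and bears a formal positive charge. C6 bears a formal negative charge and has the methyl carbon and O3 as its neighbours. C8 now has three heteroatoms around it: O3, the amino nitrogen and the carbonyl oxygen. Counted from the minimum at the reactant end of the path: electronic energies, gas phase, geometries from B3LYP-D3(BJ)/def2-SVP throughout. At B3LYP/def2-SVP this step's barrier is 80.2 kcal/mol, at B3LYP-D3(BJ)/def2-SVP 81.3 kcal/mol: a move by +1.1 kcal/mol. Its class, 46 steps computed alike, has a median of +0.4 kcal/mol for that change, with eight of ten from -0.1 kcal/mol to +0.8 kcal/mol: this step lies over the upper end of that span. A small median move, +0.4 kcal/mol: the allowance is what to mind; for a next step computed alike expect the barrier at B3LYP-D3(BJ)/def2-SVP within 0.5 kcal/mol of its barrier at B3LYP/def2-SVP plus the class's median: the sum lay that near in eight of ten or more of the steps counted. This step's own barriers, 80.2 kcal/mol at B3LYP/def2-SVP and 81.3 kcal/mol at B3LYP-D3(BJ)/def2-SVP, differ by 1.1 kcal/mol; once the median is added the distance is 0.7 kcal/mol (the sum: 80.6 kcal/mol): outside the allowance. This step belongs to the 46 steps counted.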